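Notes to self on the fragmentation of `C[CH2:3][CH2:4][O:2][CH2:7][NH2:8]`. On seeing the structures, the forecaster thought of a fragmentation in which everything happens within one cyclic array. What can be read off the drawing is this. H8 sits on N8 at one end of the chain N8, C7, O2, C4, C3, and it has to end up on C3 at the other end. With H8 counted in, the reacting atoms close a ring of six. N8-H8 breaks, C3-H8 forms, C7-O2 breaks and C4-C3 breaks. Three fragments come out: `[CH2:7]=[NH:8]` from N8 and C7, `[CH2:4]=[O:2]` from O2 and C4, and `C[CH3:3]`, which holds C3 with its new hydrogen. The whole thing with labels is `C[CH2:3][CH2:4][O:2][CH2:7][NH2:8]>>[NH:8]=[CH2:7].[O:2]=[CH2:4].C[CH3:3]`.

Now the reasoning toward the guesses. The forecaster reasoned that giving up a plain carbon-carbon bond and an ether carbon-oxygen bond in one motion would be costly. It thought that nothing in the molecule would help beyond some lone-pair assistance from oxygen and nitrogen. The barrier was therefore expected in the range that the forecaster judged usual for thermal fragmentations of this kind in saturated chains. For the hydrogen, the forecaster argued that the receiving carbon would be an ordinary alkyl carbon. The hydrogen was expected to be somewhat past the midpoint of its transfer. N8-H8 should then be stretched from its resting value, and C3-H8 should still be longer than a normal bond of its kind. All the bond changes were expected to be partial and roughly balanced, so the forecaster pictured a central transition state.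

On to the optimised saddle point, geometry before energy. The ring of six is there, and the vibrational analysis has a single imaginary frequency of 1190i cm-1. What moves in that mode is worth writing down: of the stretching of the four forming and breaking bonds in the imaginary mode, C3-H8 makes up 50%, and of the stretching of the four forming and breaking bonds in the imaginary mode, N8-H8 makes up 48%. The heavy-atom bonds are the other entries: of the stretching of the four forming and breaking bonds in the imaginary mode, C7-O2 makes up 1%, and of the stretching of the four forming and breaking bonds in the imaginary mode, C4-C3 makes up 1%.

The hydrogen's two distances come next. The new bond starts from nothing and ends as C3-H8 at 1.10 Å at the product end of the path; in between the calculation finds C3-H8 at 1.49 Å at the transition state. The forecast of 1.45 Å for C3-H8 was 0.04 Å too short, which counts as a hit. The old bond starts as N8-H8 at 1.02 Å at the reactant end of the path, and the saddle point has N8-H8 at 1.22 Å at the transition state. For this distance, the forecast of 1.30 Å for N8-H8 was 0.08 Å too long, which counts as a hit.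

The two skeleton bonds had no guess attached, but I want them for reference. At the start the minimum shows C7-O2 at 1.42 Å at the reactant end of the path and C4-C3 at 1.53 Å. The saddle point shows C7-O2 at 2.09 Å at the transition state and C4-C3 at 2.27 Å.

How far has each bond come? A convention is needed here: the bond orders are of Wiberg's kind, in the IAO basis and the charges are IAO charges, at B3LYP-D3(BJ)/def2-SVP. For the hydrogen pair, C3-H8 has covered 35% of the way to its product bond order at the transition state, and N8-H8 has covered 42% of the way to its product bond order. The hydrogen is thus short of the midpoint of its transfer, not somewhat past it as the forecaster had guessed. For the skeleton pair, C7-O2 has covered 72% of the way to its product bond order, and C4-C3 has covered 64% of the way to its product bond order. Across the pairs, C7-O2 is further along than N8-H8 at the transition state, and C4-C3 is further along than C3-H8 at the transition state. The bond changes are therefore less balanced than the forecaster expected. The two bonds that go to double bonds in the fragments stand as C7-N8 with a bond order of 1.60 at the transition state and C4-O2 with a bond order of 1.57. C3 is the atom whose charge I want noted: the calculation has -0.23 e on C3 at the reactant end of the path and -0.44 e on C3 at the transition state. Along the whole way the path has a single stage, and along the path C7-O2 changes before C3-H8. As an overall measure, the four forming and breaking bonds have made 53% of their change in bond order on average at the transition state. On where the saddle point lies, the blind forecast that the transition state would be central holds: the saddle point is central.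

Energies close the notes. The convention: unless something else is named, an energy here is an electronic energy at ωB97M-V/def2-TZVP on geometries from B3LYP-D3(BJ)/def2-SVP in the gas phase, and a barrier is counted from the minimum at the reactant end of the path. The three fragments lie at a 32.2 kcal/mol reaction energy in electronic energy between the minima at the two ends of the path at ωB97M-V/def2-TZVP//B3LYP-D3(BJ)/def2-SVP in the gas phase. The climb to the saddle point is a barrier in electronic energy above the minimum at the reactant end of the path at ωB97M-V/def2-TZVP//B3LYP-D3(BJ)/def2-SVP in the gas phase that comes to 89.0 kcal/mol. The blind forecast of 62.0 kcal/mol for the barrier in electronic energy above the minimum at the reactant end of the path at ωB97M-V/def2-TZVP//B3LYP-D3(BJ)/def2-SVP in the gas phase was 27.0 kcal/mol too low.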